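`CC(=O)/[CH:4]=[N+:2](/C)[CH2-:6].O=[N+]([O-])[CH:9]=[CH2:8]>>CC(=O)[C@@H:4]1[N:2](C)[CH2:6][C@@H:9]([N+](=O)[O-])[CH2:8]1`

`C/[N+:2]([CH2-:6])=[CH:4]/[C:3](C)=[O:1].N#CC[CH:9]=[CH2:8]>>C[N:2]1[CH2:6][C@@H:9](CC#N)[CH2:8][C@@H:4]1[C:3](C)=[O:1]`

The pair shown is made of two reactions of a single class: from left to right as drawn, a 1,3-dipolar cycloaddition of an azomethine ylide to an alkene each time.

Both the nitro member and the cyanomethyl member start from the same ylide: a chain of C4, N2 and C6, with an acetyl group on C4, a methyl group on N2, and C6 as a methylene end. As drawn, N2 carries the plus charge, C6 the minus charge, and C4 is double-bonded to N2. The other molecule on the left-hand side is a terminal alkene with its double bond at C8-C9: C8 is the methylene end and C9 carries the group. The right-hand side is one molecule, a five-membered ring of N2, C6, C9, C8 and C4.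

In both reactions C4-C8 forms and C6-C9 forms, and these two new bonds close the ring. C8-C9 drops to a single bond. The carbon-nitrogen double bond of the ylide is gone, and so are the plus charge on N2 and the minus charge on C6.

The one group that changes sits on C9, an atom whose bonds change. In the nitro member it is a nitro group, bonded through its nitrogen straight to C9. In the cyanomethyl member it is a cyanomethyl group, bonded to C9 through its methylene carbon, with the cyano group one carbon out from there. On the left-hand side the group stands on an alkene carbon; on the right-hand side it stands on the ring carbon between C6 and C8.

Only the kind of energy changes; level and medium stay B3LYP-D3(BJ)/def2-SVP and the gas phase; right-hand side less left-hand side, taken between the separate, relaxed molecules of the two sides: that is either member's reaction energy; structures are not part of the comparison: reactants and products are those of B3LYP-D3(BJ)/def2-SVP, and so are the harmonic frequencies; a difference of 1.0 kcal/mol or less is too close to call; above that, the lower reaction energy is the more negative or less positive one; each free energy is that of ideal gases at 1 atm and 298.15 K; two molecules end as one in both reactions: translation and rotation are given up for vibration, a loss of entropy that the free energy counts and the electronic energy does not.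

Taken in electronic energy, the reaction energy is -53.3 kcal/mol in the nitro member's case and -51.8 kcal/mol in the cyanomethyl member's: the nitro member is lower in reaction energy by 1.5 kcal/mol.

The nitro member's reaction energy in free energy amounts to -35.5 kcal/mol, the cyanomethyl member's to -34.1 kcal/mol; the two differ by 1.4 kcal/mol, with the nitro member the lower.

The cyanomethyl member's reaction energy less the nitro member's equals the energy of an exchange on paper, in which the cyanomethyl member's reaction runs forwards and the nitro member's backwards.

The nitro member's reaction energy shifts by +17.8 kcal/mol between electronic energy and free energy; the cyanomethyl member's shifts by +17.7 kcal/mol; the difference was +1.5 kcal/mol and becomes +1.4 kcal/mol: a change of 0.1 kcal/mol.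

In this class, where 381 pairs of 354 reactions are counted, the median shift of a reaction energy is 18.6 kcal/mol in size, the median change of a difference 0.5 kcal/mol; eight in ten differences change by 1.0 kcal/mol or less; a lower member is named in electronic energy in 298 pairs; in free energy that member stays lower in 278, gives way in none, and the call is too close in 20; this pair was itself counted.

For a pair of the class that was not counted, the difference in electronic energy serves as the estimate in free energy, to within 1.0 kcal/mol eight times out of ten; the ranking is kept in 278 of 298 ranked pairs; one reaction energy alone shifts by 18.6 kcal/mol in the median, at least double the 0.5 kcal/mol of a difference; the 1.0 kcal/mol reflects how the differences scatter, not how accurate the harmonic treatment is.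

Held against that rule, this pair's difference changes by 0.1 kcal/mol, within the rule's 1.0 kcal/mol; in electronic energy as in free energy, the lower reaction energy belongs to the nitro member.

How often such an estimate holds was counted on some computed cases of the class; for further cases it may hold less often.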